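The groups on the reacting atoms can be read from the drawing: `Cc1ccc([C:5]#[N+:9][CH2-:3])cc1.CN(C)[C:2]#[N:1]>>Cc1ccc([C:5]2=[N:9][CH2:3][N:1]=[C:2]2N(C)C)cc1`. On the left, C5 carries an aryl ring with a methyl group at its far end. C5 is joined to N9, which bears a formal positive charge, and N9 is joined to the methylene end C3, which bears a formal negative charge. In the partner, C2 carries the dimethylamino group, and N1 stands at the open end of the cyano group.

Two bonds form, C5-C2 and C3-N1. On the right, the aryl ring still sits on C5 and the dimethylamino group on C2, while C3 is a methylene group between N9 and N1. The product holds a five-membered ring.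

As drawn, from left to right, this step is a 1,3-dipolar cycloaddition of a nitrile ylide to a cyano group.

How high is the climb from the two separate molecules to the saddle point? And does that height stay one number when the kind of energy, the level or the surroundings are changed?

Every height needs a frame: the setting, unless another is named: electronic energy, ωB97M-V/def2-TZVP//B3LYP-D3(BJ)/def2-SVP, the gas phase, with a barrier measured from the separated molecules. The calculation finds a barrier of 7.6 kcal/mol at ωB97M-V/def2-TZVP//B3LYP-D3(BJ)/def2-SVP in the gas phase, in electronic energy, above the separated molecules.

What does each kind of energy beyond the bare electronic one make of this same saddle point? Zero-point energy is the first correction, and it gives a barrier of 8.8 kcal/mol at ωB97M-V/def2-TZVP//B3LYP-D3(BJ)/def2-SVP in the gas phase, in electronic energy with zero-point energy, above the separated molecules. Enthalpy comes next, with a barrier of 8.3 kcal/mol at ωB97M-V/def2-TZVP//B3LYP-D3(BJ)/def2-SVP in the gas phase, in enthalpy, above the separated molecules. Free energy brings a barrier of 20.8 kcal/mol at ωB97M-V/def2-TZVP//B3LYP-D3(BJ)/def2-SVP in the gas phase, in free energy (harmonic, 1 atm), above the separated molecules.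

The treatment of low modes after Grimme gives each vibration an entropy between that of a harmonic oscillator and that of a free rotor, the closer to the rotor the softer the vibration, while zero-point energy and enthalpy stay harmonic. This treatment yields a barrier of 22.2 kcal/mol at ωB97M-V/def2-TZVP//B3LYP-D3(BJ)/def2-SVP in the gas phase, in free energy (low modes after Grimme, 1 atm), above the separated molecules. The other standard state leads to a barrier of 18.9 kcal/mol at ωB97M-V/def2-TZVP//B3LYP-D3(BJ)/def2-SVP in the gas phase, in free energy (harmonic, 1 M), above the separated molecules. With the low modes after Grimme, it leads to a barrier of 20.3 kcal/mol at ωB97M-V/def2-TZVP//B3LYP-D3(BJ)/def2-SVP in the gas phase, in free energy (low modes after Grimme, 1 M), above the separated molecules.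

What do other levels make of the same geometries? The barrier in electronic energy above the separated molecules in the gas phase, always with the saddle point and the minima on both sides as optimised at B3LYP-D3(BJ)/def2-SVP, comes to 5.4 kcal/mol at B3LYP-D3(BJ)/def2-SVP, 11.1 kcal/mol at B3LYP/6-31G(d), 8.9 kcal/mol at M06-2X/def2-TZVP, 7.6 kcal/mol at ωB97X-D/def2-SVP and 7.6 kcal/mol at ωB97M-V/def2-TZVP. Each gap to the geometry's own level can also be stated singly. In the first case, with B3LYP-D3(BJ)/def2-SVP as the reference, B3LYP/6-31G(d)//B3LYP-D3(BJ)/def2-SVP gives a barrier, counted from the separated molecules, that is 5.7 kcal/mol higher, in electronic energy in the gas phase. In the second, with B3LYP-D3(BJ)/def2-SVP as the reference, M06-2X/def2-TZVP//B3LYP-D3(BJ)/def2-SVP gives a barrier, counted from the separated molecules, that is 3.5 kcal/mol higher, in electronic energy in the gas phase. In the third, with B3LYP-D3(BJ)/def2-SVP as the reference, ωB97X-D/def2-SVP//B3LYP-D3(BJ)/def2-SVP gives a barrier, counted from the separated molecules, that is 2.2 kcal/mol higher, in electronic energy in the gas phase.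

What does a continuum around the molecules do to the climb? Two solvents and two models make four cases. Going from the gas phase to a conductor-like polarizable continuum model of toluene at B3LYP-D3(BJ)/def2-SVP, in electronic energy, raises the barrier, counted from the separated molecules, by 1.6 kcal/mol. For the other model of that solvent, going from the gas phase to the SMD (solvation model based on density) continuum model of toluene at B3LYP-D3(BJ)/def2-SVP, in electronic energy, raises the barrier, counted from the separated molecules, by 3.8 kcal/mol. In the second solvent, going from the gas phase to a conductor-like polarizable continuum model of acetonitrile at B3LYP-D3(BJ)/def2-SVP, in electronic energy, raises the barrier, counted from the separated molecules, by 3.0 kcal/mol. For its other model, going from the gas phase to the SMD (solvation model based on density) continuum model of acetonitrile at B3LYP-D3(BJ)/def2-SVP, in electronic energy, raises the barrier, counted from the separated molecules, by 4.7 kcal/mol.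

Where does the step lead, once the ring has closed? The path shows a -57.3 kcal/mol reaction energy at B3LYP-D3(BJ)/def2-SVP in the gas phase, in electronic energy, between the minima at the two ends of the path. It also shows a -63.1 kcal/mol reaction energy at ωB97M-V/def2-TZVP//B3LYP-D3(BJ)/def2-SVP in the gas phase, in electronic energy, between the minima at the two ends of the path.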